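Exam question: for `COC(OC)/[CH:5]=[CH:7]/[CH2:6][B:8](C)C>>COC(OC)[C@@H:5]([CH:7]=[CH2:6])[B:8](C)C`, with B8-C5 to be made and B8-C6 to be broken, what does each reacting atom bear on either side of the arrow, and what is the barrier of the step?

As drawn, from left to right, this step is a 1,3-borotropic shift of an allylboron compound.

The reactant is a chain of three carbon atoms, C6, C7 and C5, with the boron atom B8 at one end and a dimethoxymethyl group at the other. B8 carries two methyl groups besides C6, which gives it three carbon neighbours. C6 is a methylene carbon, bonded to B8 and C7 and carrying two hydrogens. C7 and C5 each carry one hydrogen and share the double bond of the chain. That double bond is drawn trans: C6 on C7 stands across it from the dimethoxymethyl group on C5. The dimethoxymethyl group is one carbon bearing a hydrogen and two methoxy groups. Neither structure carries a formal charge.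

Four bonds change, all among the atoms B8, C6, C7 and C5. B8-C6 breaks and B8-C5 forms in the same step. C6-C7 rises to a double bond, and C7-C5 drops to a single bond. The two methyl groups on boron and the dimethoxymethyl group keep their connections. New in the product are a boron-bearing carbon at C5 and a terminal vinyl group: C5 now bears a hydrogen, B8, C7 and the dimethoxymethyl group, four different substituents, and is drawn as a stereocentre, while C6 is now a methylene end with two hydrogens and a double bond to C7. B8 again has three carbon neighbours.

In this class one molecule passes through the saddle point; level, geometries and harmonic frequencies: B3LYP-D3(BJ)/def2-SVP; an ideal gas, 298.15 K, 1 atm; barriers count from the reactant at its lowest located minimum. The Gibbs free energy of activation is the electronic barrier plus the changes in zero-point energy and thermal enthalpy, plus the entropy term, which is minus the temperature times the change in entropy. The barrier goes from 13.5 kcal/mol in electronic energy to 17.0 kcal/mol in free energy: by +3.5 kcal/mol. By itself the entropy term is +3.5 kcal/mol: on one molecule's way to the saddle point, translation and nearly all rotation stay as they were. In the 131 reactions counted for this class the median correction is +2.8 kcal/mol, four in five from +1.4 kcal/mol to +4.1 kcal/mol; here it lies inside that range. What to try on a further reaction of the class: add 2.8 kcal/mol, allow a margin of 1.4 kcal/mol; at least four cases in five stayed inside that. Here: 13.5 kcal/mol plus 2.8 kcal/mol makes 16.3 kcal/mol, against 17.0 kcal/mol computed: 0.7 kcal/mol apart, inside the margin.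

How often such an estimate holds was counted on some computed cases of the class; for further cases it may hold less often.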